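The forecaster thought at once of a swap of two oxygen groups between neighbouring carbons. The drawn structures show just that. In `C[O:3][C@H:8](N)[C:6](C)(O)[OH:4]` the methoxy oxygen O3 sits on C8, which also carries the amino group, and the hydroxyl oxygen O4 sits on C6, next to a methyl group and a second hydroxyl. In `C[O:3][C@@:6](C)(O)[C@H:8](N)[OH:4]` the two oxygens have changed places. C8-O3 breaks and C6-O4 breaks, while C6-O3 forms and C8-O4 forms. The reacting atoms C6, C8, O3 and O4 make up a ring of four atoms at the transition state.

The forecaster reasoned that breaking two single bonds at once would be costly. It thought that the amino group on C8 could feed its lone pair into the carbon as the methoxy oxygen pulled away. It reasoned that C6 should likewise be able to carry some positive charge with the help of its remaining hydroxyl and its methyl group. The forecaster concluded that these helpers would keep the barrier high but short of extreme. The forecaster judged the trade of carbon-oxygen bonds to be almost even in energy, so it expected a transition state about midway along the path. Both breaking bonds should then be stretched to about the same degree, and the forecaster guessed C6-O4 the slightly shorter of the two.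

Now to the optimised structures, beginning with the bonds that are given up. The hydroxyl bond starts as C6-O4 at 1.42 Å at the reactant end of the path and the saddle point has C6-O4 at 2.07 Å at the transition state. On this distance, the forecast of 1.95 Å for C6-O4 came out 0.12 Å too short, which counts as a hit. The methoxy bond starts as C8-O3 at 1.40 Å at the reactant end of the path, and at the top of the path the geometry shows C8-O3 at 1.91 Å at the transition state. The forecast of 2.00 Å for C8-O3 came out 0.09 Å too long, which counts as a hit. The guess that C6-O4 would be the shorter of the two breaking bonds did not hold, however: it is the longer. For the two new bonds, C8-O4 at the transition state, 1.86 Å, is shorter than C6-O3, 2.20 Å.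

How far has each bond come at that point? A word on terms: by bond order is meant the Wiberg bond order in the IAO basis, by charge the IAO charge, at B3LYP-D3(BJ)/def2-SVP. Among the breaking bonds, C6-O4 has made 75% of its change in bond order at the transition state and C8-O3 has made 61% of its change in bond order. Among the forming bonds, C8-O4 has made 43% of its change in bond order, whereas C6-O3 has made 16% of its change in bond order. In the calculation, on average the four forming and breaking bonds stand at 49% of their change in bond order. As for where the saddle point lies, the blind forecast that the transition state would be central holds: this is a central transition state.

What remains is the height of the climb. For the energies, barriers are counted from the minimum at the reactant end of the path; unless something else is named they are given in electronic energy, in the gas phase, at ωB97M-V/def2-TZVP//B3LYP-D3(BJ)/def2-SVP. The two ends of the path are separated by a reaction energy of -2.6 kcal/mol in electronic energy between the minima at the two ends of the path at ωB97M-V/def2-TZVP//B3LYP-D3(BJ)/def2-SVP in the gas phase. The computed swap faces a barrier in electronic energy above the minimum at the reactant end of the path at ωB97M-V/def2-TZVP//B3LYP-D3(BJ)/def2-SVP in the gas phase that comes to 81.2 kcal/mol. Against that number, the blind forecast of 48.0 kcal/mol for the barrier in electronic energy above the minimum at the reactant end of the path at ωB97M-V/def2-TZVP//B3LYP-D3(BJ)/def2-SVP in the gas phase came out 33.2 kcal/mol too low.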